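`Brc1ccc([S@:9](=[O:3])[S:6][CH:5]2CCCC2)cc1`

One position varies in this series: the group on S9. Five groups are tried there: 4-bromophenyl, 3-chlorophenyl, 2-fluorophenyl, pentafluorophenyl and 2-chlorophenyl. The rest of the molecule is common to all five: S9 carries O3 and is joined to S6, and S6 is bound to C5 of a cyclopentyl ring, with H5 on C5. The 4-bromophenyl member stands for the reaction as drawn: `Brc1ccc([S@:9](=[O:3])[S:6][CH:5]2CCCC2)cc1>>Brc1ccc([S:9][OH:3])cc1.C1CC[C:5](=[S:6])C1`. H5 leaves C5 and arrives on O3, so H5-O3 forms, and H5-C5 and S6-S9 break. C5-S6 rises to a double bond and S9-O3 drops to a single bond. One molecule thus becomes two. In every member the reacting atoms form a ring of five atoms at the transition state.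

The variation sits outside that ring, on the aromatic ring bound to S9. As drawn, the members fall into three groups by the place of the halogen. In the 2-fluorophenyl and 2-chlorophenyl members one halogen stands on a ring carbon adjacent to the carbon bound to S9. The pentafluorophenyl member has fluorine on both of those carbons and on the three others. The 3-chlorophenyl and 4-bromophenyl members keep both adjacent carbons free of halogen, with chlorine one carbon further out and bromine opposite the point of attachment.

How high is the barrier for each group, and what changes along with it from member to member? Energies are given in electronic energy at ωB97M-V/def2-TZVP//B3LYP-D3(BJ)/def2-SVP in the gas phase and a barrier is counted from the reactant at its lowest located minimum, unless something else is named. Begin with the two groups whose halogen stands away from the adjacent carbons: the barrier in electronic energy above the reactant at its lowest located minimum at ωB97M-V/def2-TZVP//B3LYP-D3(BJ)/def2-SVP in the gas phase for the 4-bromophenyl member, 29.3 kcal/mol, and that for the 3-chlorophenyl member, 29.4 kcal/mol, are about the same. Next comes a barrier of 28.3 kcal/mol in electronic energy above the reactant at its lowest located minimum at ωB97M-V/def2-TZVP//B3LYP-D3(BJ)/def2-SVP in the gas phase for the 2-fluorophenyl member. For the two remaining groups, the barrier in electronic energy above the reactant at its lowest located minimum at ωB97M-V/def2-TZVP//B3LYP-D3(BJ)/def2-SVP in the gas phase for the pentafluorophenyl member, 27.0 kcal/mol, and that for the 2-chlorophenyl member, 27.9 kcal/mol, are about the same. The members span a range of 2.4 kcal/mol between the lowest and the highest value of the barrier in electronic energy above the reactant at its lowest located minimum at ωB97M-V/def2-TZVP//B3LYP-D3(BJ)/def2-SVP in the gas phase in the series.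

What does the saddle point look like from member to member? Bond orders are Wiberg bond orders in the IAO basis and charges are IAO charges, at B3LYP-D3(BJ)/def2-SVP. As for its place on the path, the transition state is central in all five members. Take the ring with five fluorines: H5-O3 has covered 52% of the way to its product bond order at the transition state of the pentafluorophenyl member, H5-C5 has covered 49% of the way to its product bond order and S6-S9 has covered 50% of the way to its product bond order. In the calculation's reading of these values, H5-O3, H5-C5 and S6-S9 are about equally far along at the transition state of the pentafluorophenyl member.

What charge does S9, the atom bearing the varied group, carry at that point? The calculation puts 0.70 e on S9 at the transition state of the 4-bromophenyl member and 0.70 e on S9 at the transition state of the 3-chlorophenyl member. Beside these stand 0.71 e on S9 at the transition state of the 2-fluorophenyl member, 0.71 e on S9 at the transition state of the 2-chlorophenyl member and 0.73 e on S9 at the transition state of the pentafluorophenyl member.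

What remains is the energy between the two sides, the reactant and separate products such as `OSc1ccc(Br)cc1` and `S=C1CCCC1`. For the group with bromine opposite the point of attachment, the calculation finds a reaction energy of 15.2 kcal/mol in electronic energy between the separate, relaxed molecules of the two sides at ωB97M-V/def2-TZVP//B3LYP-D3(BJ)/def2-SVP in the gas phase for the 4-bromophenyl member. Beside it stands a reaction energy of 14.9 kcal/mol in electronic energy between the separate, relaxed molecules of the two sides at ωB97M-V/def2-TZVP//B3LYP-D3(BJ)/def2-SVP in the gas phase for the 3-chlorophenyl member. With one halogen on an adjacent carbon there is a reaction energy of 14.1 kcal/mol in electronic energy between the separate, relaxed molecules of the two sides at ωB97M-V/def2-TZVP//B3LYP-D3(BJ)/def2-SVP in the gas phase for the 2-fluorophenyl member. The chlorine counterpart shows a reaction energy of 13.9 kcal/mol in electronic energy between the separate, relaxed molecules of the two sides at ωB97M-V/def2-TZVP//B3LYP-D3(BJ)/def2-SVP in the gas phase for the 2-chlorophenyl member. The ring with five fluorines comes to a reaction energy of 9.3 kcal/mol in electronic energy between the separate, relaxed molecules of the two sides at ωB97M-V/def2-TZVP//B3LYP-D3(BJ)/def2-SVP in the gas phase for the pentafluorophenyl member. Does the reaction energy go along with the barrier here? Among the five members, in every pair that differs in both, the lower barrier in electronic energy above the reactant at its lowest located minimum at ωB97M-V/def2-TZVP//B3LYP-D3(BJ)/def2-SVP in the gas phase goes with the lower reaction energy between the separate, relaxed molecules of the two sides; in two further pairs the barrier differs though the reaction energy does not.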